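Which bonds do I have to make in `CC(=O)[C:2]#[N+:4][S-:5].CC[C:1]#[C:8]C(=O)OC>>CC[c:1]1[c:2](C(C)=O)[n:4][s:5][c:8]1C(=O)OC`? C2-C1 and S5-C8 are the two new bonds. No bond has to break outright. C2-N4 and C1-C8 are drawn as triple bonds on the left and as ring bonds on the right.

I read the left side next. C2 carries the acetyl group, C1 the ethyl group and C8 the methyl ester group. N4 bears the formal plus charge and S5 the formal minus charge. The product ring holds C1, C2, N4, S5 and C8, so it has five atoms.

The step drawn here, read from left to right, is a 1,3-dipolar cycloaddition of a nitrile sulfide to an alkyne.

Now I fix where the structures come from. The saddle point and the minima on both sides were optimised at B3LYP-D3(BJ)/def2-SVP, and every other level here is a single point on those geometries. How high is the barrier at that level? What is the energy of the whole step? And how far does each number differ from level to level?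

Unless something else is named, an energy here is an electronic energy at B3LYP-D3(BJ)/def2-SVP in the gas phase, and a barrier is counted from the separated molecules.

I start at the geometry's own level, where the saddle point stands at a barrier in electronic energy above the separated molecules at B3LYP-D3(BJ)/def2-SVP in the gas phase that comes to 4.1 kcal/mol. For the whole step I write down a reaction energy in electronic energy between the separate, relaxed molecules of the two sides at B3LYP-D3(BJ)/def2-SVP in the gas phase that comes to -89.0 kcal/mol.

I take the other levels one at a time. One basis set for another comes next. On those geometries I get a barrier in electronic energy above the separated molecules at B3LYP-D3(BJ)/6-31G(d)//B3LYP-D3(BJ)/def2-SVP in the gas phase that comes to 4.3 kcal/mol. For the whole step I get a reaction energy in electronic energy between the separate, relaxed molecules of the two sides at B3LYP-D3(BJ)/6-31G(d)//B3LYP-D3(BJ)/def2-SVP in the gas phase that comes to -89.6 kcal/mol. Set against B3LYP-D3(BJ)/def2-SVP, B3LYP-D3(BJ)/6-31G(d)//B3LYP-D3(BJ)/def2-SVP moves the barrier, counted from the separated molecules, by 0.2 kcal/mol, which counts as about the same, both in electronic energy in the gas phase.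

Now I go back to the basis set I began with and change the functional. On the same geometries I get a barrier in electronic energy above the separated molecules at PBE0-D3(BJ)/def2-SVP//B3LYP-D3(BJ)/def2-SVP in the gas phase that comes to 4.2 kcal/mol. The whole step stands at a reaction energy in electronic energy between the separate, relaxed molecules of the two sides at PBE0-D3(BJ)/def2-SVP//B3LYP-D3(BJ)/def2-SVP in the gas phase that comes to -99.2 kcal/mol. Set against B3LYP-D3(BJ)/def2-SVP, PBE0-D3(BJ)/def2-SVP//B3LYP-D3(BJ)/def2-SVP moves the barrier, counted from the separated molecules, by 0.0 kcal/mol, which counts as about the same, both in electronic energy in the gas phase.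

Two levels remain, each with its own functional and a new basis set. I take the first of them. On those geometries I get a barrier in electronic energy above the separated molecules at ωB97X-D/def2-TZVP//B3LYP-D3(BJ)/def2-SVP in the gas phase that comes to 11.8 kcal/mol. The whole step stands at a reaction energy in electronic energy between the separate, relaxed molecules of the two sides at ωB97X-D/def2-TZVP//B3LYP-D3(BJ)/def2-SVP in the gas phase that comes to -91.2 kcal/mol. Set against B3LYP-D3(BJ)/def2-SVP, ωB97X-D/def2-TZVP//B3LYP-D3(BJ)/def2-SVP raises the barrier, counted from the separated molecules, by 7.7 kcal/mol, both in electronic energy in the gas phase.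

One level is left. On the same geometries I get a barrier in electronic energy above the separated molecules at ωB97M-V/def2-TZVP//B3LYP-D3(BJ)/def2-SVP in the gas phase that comes to 8.6 kcal/mol. The whole step stands at a reaction energy in electronic energy between the separate, relaxed molecules of the two sides at ωB97M-V/def2-TZVP//B3LYP-D3(BJ)/def2-SVP in the gas phase that comes to -95.1 kcal/mol. Set against B3LYP-D3(BJ)/def2-SVP, ωB97M-V/def2-TZVP//B3LYP-D3(BJ)/def2-SVP raises the barrier, counted from the separated molecules, by 4.5 kcal/mol, both in electronic energy in the gas phase.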